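`CS[C:6](=[S:2])[O:9][CH2:1][CH2:7]CC#N>>CS[C:6]([SH:2])=[O:9].N#CC[CH:7]=[CH2:1]`

`COc1cccc([CH2:7][CH2:1][O:9][C:6](SC)=[S:2])c1>>COc1cccc([CH:7]=[CH2:1])c1.CS[C:6](=[O:9])[SH:2]`

The two reactions shown share their class: either one, taken from left to right as drawn, is a Chugaev elimination.

One group is changed between the two reactions: C7 carries a cyanomethyl group in the cyanomethyl member and a 3-methoxyphenyl group in the 3-methoxyphenyl member. Each left-hand side is one molecule. Its chain runs from C7 through C1 to O9, and O9 is joined to C6, a carbon that bears a methylthio group and holds S2 by a double bond. C7 also carries H7. Each right-hand side is two separate molecules: an alkene made up of C1 and C7 with the changed group on it, and a small molecule built on C6 that holds O9, S2 and the methylthio group, with the former H7 now on S2.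

The right-hand side has a new H7-S2 bond. The H7-C7 bond and the C1-O9 bond are gone. C7-C1 rises to a double bond, O9-C6 rises to a double bond, and C6-S2 drops to a single bond.

The changed group sits directly on C7 on both sides, and C7 is an atom whose bonds change. In the cyanomethyl member, a methylene carbon is the atom joined to C7, and the cyano group stands one carbon away from C7. In the 3-methoxyphenyl member, a carbon of the benzene ring is joined to C7, and the methoxy group stands meta to that ring carbon.

Reactants and products keep their gas-phase structures, and the solvent model is applied to these in a single-point calculation; which member has the lower, that is the more negative, reaction energy is said only for differences above 1.0 kcal/mol; one definition serves both members: right-hand side less left-hand side, taken between the separate, relaxed molecules of the two sides; only the medium changes; the reaction energies stay electronic and at B3LYP-D3(BJ)/def2-SVP.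

The reaction energies in the gas phase are 16.0 kcal/mol (the cyanomethyl member) and 12.1 kcal/mol (the 3-methoxyphenyl member), so that the 3-methoxyphenyl member lies 3.9 kcal/mol lower.

The cyanomethyl member has a reaction energy of 15.6 kcal/mol in a conductor-like polarizable continuum model of acetonitrile, the 3-methoxyphenyl member one of 10.8 kcal/mol, so that the 3-methoxyphenyl member lies 4.8 kcal/mol lower.

The 3-methoxyphenyl member's reaction energy less the cyanomethyl member's equals the energy of an exchange on paper, in which the 3-methoxyphenyl member's reaction runs forwards and the cyanomethyl member's backwards.

Between the gas phase and the conductor-like model of acetonitrile the shifts in reaction energy are -0.4 kcal/mol for the cyanomethyl member, -1.3 kcal/mol for the 3-methoxyphenyl member; the difference between the two changes by 0.9 kcal/mol, from -3.9 kcal/mol to -4.8 kcal/mol.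

The count for this class covers 75 pairs built from 92 reactions: the median shift of a reaction energy is 0.9 kcal/mol in size, the median change of a difference 0.5 kcal/mol; eight in ten differences change by 1.0 kcal/mol or less; of 61 pairs with a lower member in the gas phase, that member is still the lower in the conductor-like model of acetonitrile in 57, the other one in none, and the call is too close in 4; that count includes this pair.

In the case of one more pair from this class, the difference in the gas phase serves as the estimate in the conductor-like model of acetonitrile, to within 1.0 kcal/mol eight times out of ten; of the 61 ranked pairs the ranking survives in 57; single reaction energies are shifted more, but less than twice as much: 0.9 kcal/mol against 0.5 kcal/mol in the median; whether the continuum model is right in itself, these counts do not say.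

Carried over unchanged, this pair's difference would be off by 0.9 kcal/mol, within the 1.0 kcal/mol allowed; the ranking is the same both times: the 3-methoxyphenyl member lies lower in the gas phase and in the conductor-like model of acetonitrile.

How often such an estimate holds was counted on some computed cases of the class; for further cases it may hold less often.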